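`N#C[C:9]#[C:5]C#N.C[S:8][OH:1]`

Look at the left-hand side before you think about anything else. The alkyne has two carbons, C5 and C9, and each of them carries one cyano group. In the other molecule, S8 carries a methyl group and O1, and O1 carries H1. Here is the reaction as drawn: `N#C[C:9]#[C:5]C#N.C[S:8][OH:1]>>C[S@@:8](/[C:5](C#N)=[CH:9]/C#N)=[O:1]`.

What has to change? Read the right-hand side and you can list it. C5-S8 is a new bond, C9-H1 is a new bond, and O1-H1 breaks. S8-O1 rises to a double bond. C9-C5, drawn triple on the left, is drawn double on the right. Each of those two carbons keeps its cyano group. The step drawn here, read from left to right, is a syn addition of a sulfenic acid to an alkyne over five centres, giving the vinyl sulfoxide.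

Where was the saddle point found? The saddle point and the minima on both sides were optimised at B3LYP-D3(BJ)/def2-SVP, and every other level you meet today is a single point on those geometries. That leaves three questions open. What does each other level do to the barrier? How high is the barrier at each level? What is the reaction energy at each level?

Unless something else is named, barriers are counted from the separated molecules and given in electronic energy, in the gas phase, at B3LYP-D3(BJ)/def2-SVP.

Begin with the first of the five single points. Going from B3LYP-D3(BJ)/def2-SVP to M06-2X/6-311+G(d,p)//B3LYP-D3(BJ)/def2-SVP, in electronic energy in the gas phase, raises the barrier, counted from the separated molecules, by 5.7 kcal/mol. Now keep that functional and change the basis set. Going from B3LYP-D3(BJ)/def2-SVP to M06-2X/def2-TZVP//B3LYP-D3(BJ)/def2-SVP, in electronic energy in the gas phase, raises the barrier, counted from the separated molecules, by 3.6 kcal/mol. Next comes a different functional, with three basis sets in turn. Going from B3LYP-D3(BJ)/def2-SVP to ωB97X-D/6-311+G(d,p)//B3LYP-D3(BJ)/def2-SVP, in electronic energy in the gas phase, raises the barrier, counted from the separated molecules, by 6.5 kcal/mol. Change the basis set once. Going from B3LYP-D3(BJ)/def2-SVP to ωB97X-D/def2-SVP//B3LYP-D3(BJ)/def2-SVP, in electronic energy in the gas phase, raises the barrier, counted from the separated molecules, by 3.6 kcal/mol. Change it once again. Going from B3LYP-D3(BJ)/def2-SVP to ωB97X-D/def2-TZVP//B3LYP-D3(BJ)/def2-SVP, in electronic energy in the gas phase, raises the barrier, counted from the separated molecules, by 3.6 kcal/mol.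

So how high is the barrier itself? Take the levels in the same order, with the geometry's own level in front. With the saddle point and the minima on both sides kept as optimised at B3LYP-D3(BJ)/def2-SVP, the barrier in electronic energy above the separated molecules in the gas phase comes to 2.6 kcal/mol at B3LYP-D3(BJ)/def2-SVP, 8.3 kcal/mol at M06-2X/6-311+G(d,p), 6.2 kcal/mol at M06-2X/def2-TZVP, 9.1 kcal/mol at ωB97X-D/6-311+G(d,p), 6.2 kcal/mol at ωB97X-D/def2-SVP and 6.2 kcal/mol at ωB97X-D/def2-TZVP.

Now turn to the two ends of the step, in that same order of levels. You begin with a reaction energy of -25.3 kcal/mol between the separate, relaxed molecules of the two sides, in electronic energy at B3LYP-D3(BJ)/def2-SVP in the gas phase. Next stand a reaction energy of -23.0 kcal/mol between the separate, relaxed molecules of the two sides, in electronic energy at M06-2X/6-311+G(d,p)//B3LYP-D3(BJ)/def2-SVP in the gas phase and a reaction energy of -30.8 kcal/mol between the separate, relaxed molecules of the two sides, in electronic energy at M06-2X/def2-TZVP//B3LYP-D3(BJ)/def2-SVP in the gas phase. Then you have a reaction energy of -25.6 kcal/mol between the separate, relaxed molecules of the two sides, in electronic energy at ωB97X-D/6-311+G(d,p)//B3LYP-D3(BJ)/def2-SVP in the gas phase. The list closes with a reaction energy of -26.4 kcal/mol between the separate, relaxed molecules of the two sides, in electronic energy at ωB97X-D/def2-SVP//B3LYP-D3(BJ)/def2-SVP in the gas phase and a reaction energy of -34.5 kcal/mol between the separate, relaxed molecules of the two sides, in electronic energy at ωB97X-D/def2-TZVP//B3LYP-D3(BJ)/def2-SVP in the gas phase.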